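In the reactant `C=[C:7]([C:5](C)=O)/[C:4](C)=[C:9](/C)N`, C7 bears a terminal methylene group, the acetyl group through its carbonyl carbon C5, and C4. C4 carries a methyl group and is doubly bonded to C9, which holds a methyl group and the amino group. The product `C=[C:7]=[C:4](C)[C@:9](C)(N)[C:5](C)=O` has the acetyl group on C9, now a stereocentre with four different substituents, while C7 is the central carbon of an allene unit.

Reading the two structures side by side gives the changes. C5-C9 forms and C5-C7 breaks, so the acetyl group moves from one end of the three-carbon chain C7, C4, C9 to the other. C7-C4 rises to a double bond, and C4-C9 drops to a single bond. At the saddle point the reacting atoms C5, C7, C4 and C9 form a ring of four atoms.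

The saddle point and the minima on both sides of it were optimised at B3LYP-D3(BJ)/def2-SVP; every other level enters as a single point on those geometries. How high is the barrier for this acetyl shift, and how does the number differ between the levels applied to it? One convention comes before any energy: unless something else is named, an energy here is an electronic energy at B3LYP-D3(BJ)/def2-SVP in the gas phase, and a barrier is counted from the minimum at the reactant end of the path.

For the climb to the saddle point the calculation gives a 71.2 kcal/mol barrier in electronic energy above the minimum at the reactant end of the path at B3LYP-D3(BJ)/def2-SVP in the gas phase. The product end of the path corresponds to a reaction energy of 18.7 kcal/mol in electronic energy between the minima at the two ends of the path at B3LYP-D3(BJ)/def2-SVP in the gas phase.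

Leaving out the dispersion term comes next, and going from B3LYP-D3(BJ)/def2-SVP to B3LYP/def2-SVP//B3LYP-D3(BJ)/def2-SVP, in electronic energy in the gas phase, raises the barrier, counted from the minimum at the reactant end of the path, by 1.7 kcal/mol. The result is a 72.9 kcal/mol barrier in electronic energy above the minimum at the reactant end of the path at B3LYP/def2-SVP//B3LYP-D3(BJ)/def2-SVP in the gas phase. The same level yields a reaction energy of 19.8 kcal/mol in electronic energy between the minima at the two ends of the path at B3LYP/def2-SVP//B3LYP-D3(BJ)/def2-SVP in the gas phase.

The two remaining levels use the triple-zeta basis set. For one of them, going from B3LYP-D3(BJ)/def2-SVP to M06-2X/def2-TZVP//B3LYP-D3(BJ)/def2-SVP, in electronic energy in the gas phase, raises the barrier, counted from the minimum at the reactant end of the path, by 2.5 kcal/mol. Its values are a 73.6 kcal/mol barrier in electronic energy above the minimum at the reactant end of the path at M06-2X/def2-TZVP//B3LYP-D3(BJ)/def2-SVP in the gas phase and a reaction energy of 15.8 kcal/mol in electronic energy between the minima at the two ends of the path at M06-2X/def2-TZVP//B3LYP-D3(BJ)/def2-SVP in the gas phase.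

For the other, going from B3LYP-D3(BJ)/def2-SVP to ωB97M-V/def2-TZVP//B3LYP-D3(BJ)/def2-SVP, in electronic energy in the gas phase, raises the barrier, counted from the minimum at the reactant end of the path, by 3.9 kcal/mol. This corresponds to a 75.1 kcal/mol barrier in electronic energy above the minimum at the reactant end of the path at ωB97M-V/def2-TZVP//B3LYP-D3(BJ)/def2-SVP in the gas phase. The accompanying value for the whole step is a reaction energy of 16.0 kcal/mol in electronic energy between the minima at the two ends of the path at ωB97M-V/def2-TZVP//B3LYP-D3(BJ)/def2-SVP in the gas phase.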